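Begin at the reactant end of the path and take nothing on trust except the drawing: `N#Cc1cccc([CH2:6][C:1](=[O:5])[N-:2][Br:3])c1>>N#Cc1cccc([CH2:6][N:2]=[C:1]=[O:5])c1.[Br-:3]`. The step drawn here, read from left to right, is a Hofmann rearrangement of an N-haloamide anion to an isocyanate and a halide ion. Read the left side atom by atom. The ring carries a cyano group and, meta to it, the methylene carbon C6. C6 is bonded to the carbonyl carbon C1, which holds O5 by a double bond. C1 also holds N2, and N2 bears the formal negative charge and Br3. Now the right side. C6 is bonded to N2, N2 is joined to C1 by a double bond, C1 is joined to O5 by a double bond, and Br3 stands apart as a bromide ion with the negative charge. The ring and the cyano group are drawn alike on both sides. Count what has to change: C6-N2 forms, C6-C1 breaks, N2-Br3 breaks, and C1-N2 rises to a double bond. The drawing names these bonds and stays silent on their timing and their cost, and a sceptic wants both from the calculation.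

The figures rest on one convention: the level is B3LYP-D3(BJ)/ma-def2-SVP (with p functions on hydrogen) in a conductor-like polarizable continuum model of water and the energies are given in electronic energy, unless something else is named; a barrier is counted from the minimum at the reactant end of the path; the geometries were optimised in that medium too. By bond order is meant the Wiberg bond order in the IAO basis.

C6 and N2 sit on either side of C1 in the anion as drawn. How far apart are they at a point near the start of the stretch in which the bonds change? 1% into the stretch of the path in which the bonds change, the electronic energy at B3LYP-D3(BJ)/ma-def2-SVP (with p functions on hydrogen) in a conductor-like polarizable continuum model of water stands at 5.4 kcal/mol above the minimum at the reactant end of the path; C6-N2 is 2.34 Å long (bond order 0.04), C6-C1 is 1.59 Å long (0.86), N2-Br3 is 2.15 Å long (0.83).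

Where does the transition state lie? The transition state comes at 39% of the stretch of the path in which the bonds change. How far has the whole set of bonds come there? The three forming and breaking bonds have made 45% of their change in bond order at the transition state, on average: by that measure (under 40% early, over 60% late) it is central; where it lies on the way, in per cent of the stretch, is another measure. And which has moved further at that point, N2-Br3 or C6-N2? At the transition state, C6-N2 is less advanced than N2-Br3.

How high is this transition state? The climb to it comes out as a barrier in electronic energy above the minimum at the reactant end of the path at B3LYP-D3(BJ)/ma-def2-SVP (with p functions on hydrogen) in a conductor-like polarizable continuum model of water that comes to 15.7 kcal/mol. Beside that figure stands a barrier in electronic energy above the minimum at the reactant end of the path at ωB97M-V/def2-TZVP//B3LYP-D3(BJ)/ma-def2-SVP (with p functions on hydrogen) in a conductor-like polarizable continuum model of water that comes to 19.9 kcal/mol.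

Do the bonds change together or one after the other? Along the path N2-Br3 changes before C6-N2. The path has a single stage.

Past the transition state, what is left between N2 and Br3, and what has C6 got hold of? 75% into the stretch of the path in which the bonds change, the electronic energy at B3LYP-D3(BJ)/ma-def2-SVP (with p functions on hydrogen) in a conductor-like polarizable continuum model of water stands at 7.8 kcal/mol below the minimum at the reactant end of the path; C6-N2 is 1.73 Å long (bond order 0.71), C6-C1 is 2.08 Å long (0.12), N2-Br3 is 2.97 Å long (0.01). Note that the point at 75% of that stretch is not the path's end: its energy stands 32.0 kcal/mol above the minimum at the product end of the path. The calculation finds a -39.8 kcal/mol reaction energy in electronic energy between the minima at the two ends of the path at B3LYP-D3(BJ)/ma-def2-SVP (with p functions on hydrogen) in a conductor-like polarizable continuum model of water.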